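`CC(C)(C)[N+:5](=[CH2:3])[O-:8].N#C/[CH:9]=[CH:6]\C#N`

How does the barrier of this cycloaddition change when the group on N5 goes from tert-butyl to ethyl?

Let us start with the drawing. The tert-butyl member runs as `CC(C)(C)[N+:5](=[CH2:3])[O-:8].N#C/[CH:9]=[CH:6]\C#N>>CC(C)(C)[N:5]1[CH2:3][C@H:9](C#N)[C@H:6](C#N)[O:8]1`. In the first partner, `[CH2:3]=[N+:5]([O-:8])C(C)(C)C`, N5 stands between a methylene end, C3, and an oxygen, O8. In the second partner, `N#C/[CH:9]=[CH:6]\C#N`, C9 and C6 each carry one cyano group. Two bonds form, C3-C9 and O8-C6, and a ring closes through N5. The ethyl member starts from `[CH2:3]=[N+:5]([O-:8])CC` and has the same second partner. Only the group on N5 differs. N5 forms no new bond itself, while its neighbours C3 and O8 each form one. The change therefore sits next to the reacting atoms.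

What could be foreseen from that? The forecaster reasoned that a group off the bonding atoms would have only a slight electronic effect. It expected a slight advantage for the tert-butyl group, which should release electrons a little better. The forecaster thought that the three methyl groups of tert-butyl would press on the cyano group at C9 and on the forming C3-C9 bond. The forecaster reasoned that an ethyl group could rotate its methyl away from the alkene, while a tert-butyl group could not. That penalty was expected to outweigh the electronic advantage. The forecaster concluded that the ethyl member would have the lower barrier, and it guessed a size for the gap.

Unless something else is named, an energy here is an electronic energy at ωB97M-V/def2-TZVP on geometries from B3LYP-D3(BJ)/def2-SVP in the gas phase and a barrier is counted from the separated molecules. On the direction of the change, the blind forecast that the ethyl member would have the lower barrier holds: the barrier in electronic energy above the separated molecules at ωB97M-V/def2-TZVP//B3LYP-D3(BJ)/def2-SVP in the gas phase for the tert-butyl member, 5.8 kcal/mol, is higher than that for the ethyl member, 4.7 kcal/mol. In the calculation, the barrier in electronic energy above the separated molecules at ωB97M-V/def2-TZVP//B3LYP-D3(BJ)/def2-SVP in the gas phase of the tert-butyl member lies 1.1 kcal/mol above that of the ethyl member. The blind forecast of 1.5 kcal/mol for the gap by which the ethyl member would lie below the other, both barriers taken in electronic energy above the separated molecules at ωB97M-V/def2-TZVP//B3LYP-D3(BJ)/def2-SVP in the gas phase, came out 0.4 kcal/mol too large, which counts as a hit.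

Now look at each member's transition state. The charges are IAO charges and the bond orders are of Wiberg's kind, in the IAO basis, at B3LYP-D3(BJ)/def2-SVP. For the position along the path, the transition state is central in both members. The bonds to ask about are C3-C9 and O8-C6, and the atoms to watch are the four that carry them. The two members are about the same in the mean share of their change in bond order that the two forming bonds have made, the charge on C3, the charge on O8, the charge on C9, the charge on C6 and the synchronicity, all at the transition state.

Where does the step end? The reaction energy in electronic energy between the separate, relaxed molecules of the two sides at ωB97M-V/def2-TZVP//B3LYP-D3(BJ)/def2-SVP in the gas phase for the ethyl member, -30.4 kcal/mol, and that for the tert-butyl member, -30.8 kcal/mol, are about the same.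

Finally, take the barriers at the level used for the geometries: the barrier in electronic energy above the separated molecules at B3LYP-D3(BJ)/def2-SVP in the gas phase for the ethyl member, 0.4 kcal/mol, and that for the tert-butyl member, 0.6 kcal/mol, are about the same.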